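In `COC(OC)[C:1](=[O:6])[CH2:2][SiH:9](C)C>>COC(OC)[C:1]([O:6][SiH:9](C)C)=[CH2:2]`, the bond Si9-O6 has to be made and the bond Si9-C2 has to be broken. As drawn, from left to right, this step is a 1,3-shift of a silyl group from carbon to oxygen. The reactant `COC(OC)[C:1](=[O:6])[CH2:2][SiH:9](C)C` is an open-chain ketone, and neither it nor the product contains a ring. Its carbonyl carbon C1 holds O6 by a double bond and carries two carbon neighbours: the methylene carbon C2 on one side and, on the other, a carbon bearing one hydrogen and two methoxy groups. That neighbour and its methoxy groups stand outside the bonds that change. C2 bears two hydrogens besides its bonds to C1 and Si9. Si9 is a four-coordinate silicon with C2, two methyl groups and one hydrogen around it. O6 carries no substituent beyond C1 in the reactant, and it bears no formal charge; no atom of the molecule does. The four reacting atoms run as a chain in the order O6, C1, C2, Si9, with the oxygen and the silicon at its two ends. The two methyl groups and the hydrogen on Si9 remain on silicon throughout, and the two hydrogens on C2 remain on that carbon. In the product `[CH2:2]=[C:1]([O:6][SiH:9](C)C)C(OC)OC`, C2-C1 rises to a double bond and C1-O6 drops to a single bond. O6 now links C1 to Si9, C2 is a terminal methylene carbon, and C1 bears O6, C2 and the carbon with the two methoxy groups. Reactant and product are neutral and contain the same atoms. Both barriers are electronic energies in the gas phase, counted from the reactant at its lowest located minimum, on geometries from B3LYP-D3(BJ)/def2-SVP. The barrier of this step: 34.3 kcal/mol at M06-2X/def2-TZVP; 33.7 kcal/mol at ωB97M-V/def2-TZVP; the move, -0.6 kcal/mol. Over 118 steps of the class, computed alike, that change has a median of -0.6 kcal/mol; its middle eight tenths run from -0.9 kcal/mol to -0.4 kcal/mol: this step lies inside that span. The barrier at M06-2X/def2-TZVP with the class's median added came within 0.3 kcal/mol of the barrier at ωB97M-V/def2-TZVP in eight of ten or more of these steps: allow for as much on a next step of the class. On this step itself 34.3 kcal/mol with the median added gives 33.7 kcal/mol, 0.0 kcal/mol from the 33.7 kcal/mol at ωB97M-V/def2-TZVP: within that allowance; without the median added the miss is 0.6 kcal/mol; this step is itself among the 118 steps counted.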